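We start with what the forecaster could see and what stayed hidden from it. In front of it stands the drawing `CC/[CH:5]=[N+:3](/C)[CH2-:9].CS[C:2]#[C:7]C>>CC[C@H:5]1[N:3](C)[CH2:9][C:2](SC)=[C:7]1C`, along with the bonds that change, the level and the medium. Hidden are all the numbers of the calculation: energies, lengths, charges.

The step drawn here, read from left to right, is a 1,3-dipolar cycloaddition of an azomethine ylide to an alkyne.

Partner A is `[CH2-:9]/[N+:3](C)=[CH:5]\CC`, which bears N3, C5 and C9, and partner B is `C[C:7]#[C:2]SC`, which bears C2 and C7.

Let us read the drawing slowly. C5 carries the ethyl group, C9 is a bare methylene end, C7 carries a methyl group and C2 a methylthio group. Two bonds form, C5-C7 and C9-C2, and they close a five-membered ring of N3, C5, C7, C2 and C9. In the drawing, C5-N3 drops to a single bond and C7-C2 drops from a triple to a double bond.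

Now the reasoning. The forecaster reasoned that partner A had no electron-withdrawing group and that partner B carried two donors. It concluded that both partners were electron-rich. It expected no large polar acceleration from such a pair. The forecaster then judged C9 to be an open, strongly nucleophilic end. It thought that the ethyl and methyl groups would impede the C5-C7 contact. It also argued that the sulfur beside C2 should stabilise negative character developing there. So it expected C9-C2 to be the more advanced bond at the saddle point, with C5-C7 lagging. Finally, the forecaster reasoned that a reaction this exothermic should have no late saddle point. It concluded that the saddle point would be central.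

Now we turn to the calculation. The saddle point is a true one, with a single imaginary frequency of 242i cm-1.

Take the new bond at the ethyl-bearing carbon. The optimised structure has C5-C7 measuring 2.46 Å at the transition state. The forecast of 2.45 Å for C5-C7 is 0.01 Å shorter than the calculated value and counts as a hit.

On the other side of the ring, at the methylene end, the same structure has C9-C2 measuring 2.58 Å. The forecast of 2.25 Å for C9-C2 is 0.33 Å shorter than the calculated value. The forecast that C9-C2 would be the more advanced bond does not hold: it is the longer of the two new bonds at the saddle point.

For scale, we write beside these C5-C7 measuring 1.52 Å at the product end of the path and C9-C2 measuring 1.51 Å.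

Next we put energies on the board. For these, the setting, unless another is named: electronic energy, ωB97M-V/def2-TZVP//B3LYP-D3(BJ)/def2-SVP, the gas phase, with a barrier measured from the complex of the two partners. Across the whole step, the calculation has a -80.6 kcal/mol reaction energy in electronic energy between the minima at the two ends of the path at ωB97M-V/def2-TZVP//B3LYP-D3(BJ)/def2-SVP in the gas phase. For the climb to the saddle point, it has a 4.6 kcal/mol barrier in electronic energy above the complex of the two partners at ωB97M-V/def2-TZVP//B3LYP-D3(BJ)/def2-SVP in the gas phase. The blind forecast of 17.0 kcal/mol for the barrier in electronic energy above the complex of the two partners at ωB97M-V/def2-TZVP//B3LYP-D3(BJ)/def2-SVP in the gas phase lies 12.4 kcal/mol over the calculated value.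

We can also look at the frontier orbitals of the two partners. Here, the gap from the HOMO of partner B to the LUMO of partner A at B3LYP-D3(BJ)/def2-SVP, 5.8 eV, is larger than the gap from the HOMO of partner A to the LUMO of partner B at B3LYP-D3(BJ)/def2-SVP, 4.3 eV.

That leaves one question: how far have the bonds come at the transition state? The bond orders are of Wiberg's kind, in the IAO basis and the charges are IAO charges, at B3LYP-D3(BJ)/def2-SVP. The two new bonds stand at a C5-C7 bond order of 0.21 at the transition state and a C9-C2 bond order of 0.18. Among the bonds already present in the partners, we read a C5-N3 bond order of 1.33, a C9-N3 bond order of 1.35 and a C7-C2 bond order of 2.49. Taking the new bonds one at a time, C5-C7 has covered 19% of the way to its product bond order. For the other one, C9-C2 has covered 16% of the way to its product bond order. The two forming bonds have made 18% of their change in bond order on average. The blind forecast that the transition state would be central does not hold: the transition state is early.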